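Question: for the shift of a hydrogen from a methyl carbon to the nitrogen of `C[N:1]([CH3:4])C(C)(C)C`, how high is the barrier, and how does that number differ between the levels applied to it?

Answer. The bond changes are these: C4-H4 breaks and N1-H4 forms. With labels the step is written `CC(C)(C)[N:1](C)[CH3:4]>>CC(C)(C)[N@@H+:1](C)[CH2-:4]`. In the reactant, N1 carries a tert-butyl group and two methyl groups, and C4 is the carbon of one of those methyl groups, bonded directly to N1. H4 therefore passes between two atoms that are themselves bonded to each other. In the product `[CH2-:4][N@H+:1](C)C(C)(C)C`, N1 has four substituents and a formal positive charge, while C4 keeps two hydrogens and a formal negative charge. The two charges sit on neighbouring atoms, and the molecule as a whole stays neutral. N1 now bears four different groups and is drawn as a stereocentre.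

Three things are open. How high is the saddle point above the amine? What do the other levels give for this climb? How does each of them differ from the level of the geometry?

An energy needs its convention, which for everything below is the following: barriers are counted from the minimum at the reactant end of the path; unless something else is named they are given in electronic energy, in the gas phase, at B3LYP-D3(BJ)/def2-SVP. The saddle point and the minima on both sides were optimised at that level, and the other levels are single points on those structures.

For the geometry's own level the calculation finds a barrier in electronic energy above the minimum at the reactant end of the path at B3LYP-D3(BJ)/def2-SVP in the gas phase that comes to 77.4 kcal/mol. Next in the order of names stands the level with the same basis set, for which the computed result is a barrier in electronic energy above the minimum at the reactant end of the path at B3LYP/def2-SVP//B3LYP-D3(BJ)/def2-SVP in the gas phase that comes to 77.8 kcal/mol. The third level brings a barrier in electronic energy above the minimum at the reactant end of the path at M06-2X/def2-TZVP//B3LYP-D3(BJ)/def2-SVP in the gas phase that comes to 76.5 kcal/mol.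

The reaction energies answer a separate question: where does the product minimum lie relative to the amine? At the level of the geometry the step has a reaction energy of 60.3 kcal/mol in electronic energy between the minima at the two ends of the path at B3LYP-D3(BJ)/def2-SVP in the gas phase. The second level yields a reaction energy of 61.2 kcal/mol in electronic energy between the minima at the two ends of the path at B3LYP/def2-SVP//B3LYP-D3(BJ)/def2-SVP in the gas phase. The third yields a reaction energy of 58.0 kcal/mol in electronic energy between the minima at the two ends of the path at M06-2X/def2-TZVP//B3LYP-D3(BJ)/def2-SVP in the gas phase.

Now the shifts of the barrier against the geometry's own level, in the same order. As computed, going from B3LYP-D3(BJ)/def2-SVP to B3LYP/def2-SVP//B3LYP-D3(BJ)/def2-SVP, in electronic energy in the gas phase, moves the barrier, counted from the minimum at the reactant end of the path, by 0.4 kcal/mol, which counts as about the same. For the remaining level, going from B3LYP-D3(BJ)/def2-SVP to M06-2X/def2-TZVP//B3LYP-D3(BJ)/def2-SVP, in electronic energy in the gas phase, moves the barrier, counted from the minimum at the reactant end of the path, by 1.0 kcal/mol, which counts as about the same.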